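`O=[N+]([O-])c1cccc(C[C:4]#[CH:6])c1.Cl[B:2](Cl)[Cl:3]`

The question is what happens to the bonds C6-B2, C4-Cl3 and B2-Cl3 in `O=[N+]([O-])c1cccc(C[C:4]#[CH:6])c1.Cl[B:2](Cl)[Cl:3]>>O=[N+]([O-])c1cccc(C/[C:4](=[CH:6]/[B:2](Cl)Cl)[Cl:3])c1`.

As drawn, from left to right, this step is a haloboration of an alkyne, boron and the halogen adding to one side over four centres.

C6-B2 and C4-Cl3 form, and B2-Cl3 breaks. The organic partner, `[CH:6]#[C:4]Cc1cccc([N+](=O)[O-])c1`, is a benzene ring with two substituents meta to each other: a nitro group, drawn with a positive nitrogen and a negative oxygen, and a methylene group that carries the alkyne. C4 is the inner alkyne carbon, bonded to that methylene and triple-bonded to C6. C6 is the terminal carbon and bears one hydrogen. The other partner, `Cl[B:2](Cl)[Cl:3]`, is boron trichloride: B2 bears three chlorine atoms, and Cl3 is the one that reacts. Boron ends up on the terminal carbon, while Cl3 passes from B2 to the inner carbon. In the product, `O=[N+]([O-])c1cccc(C/[C:4]([Cl:3])=[CH:6]/[B:2](Cl)Cl)c1`, C6 bears its hydrogen, B2 and a double bond to C4, and C4 bears the methylene, Cl3 and that same double bond. C6-C4 is triple in the alkyne and double in the product. B2 bears two chlorine atoms and C6. Across the double bond as drawn, B2 and Cl3 stand cis, and B2 and the methylene stand trans.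

The level is B3LYP-D3(BJ)/def2-SVP throughout, and the kind of energy is electronic; as its zero a barrier has the separated molecules; a solvent model enters by single points alone, on the geometries optimised in the gas phase.

From the gas phase to a conductor-like polarizable continuum model of toluene this step's barrier goes from 8.2 kcal/mol to 5.3 kcal/mol; that makes a shift of -2.9 kcal/mol.

With 87 steps of this class counted, this change of medium moves the barrier by -1.9 kcal/mol in the median; -3.0 kcal/mol to -0.9 kcal/mol covers eight of ten steps; this step, itself counted, lies within that span.

For a further step that belongs to this class, the estimate of the barrier in the conductor-like model of toluene is the value in the gas phase less 1.9 kcal/mol; the margin on that is 1.1 kcal/mol, the span's greatest distance from the median; the margin takes up the spread of the shift: how near a continuum model comes to a real solvent is another matter; the margin of this class is larger than half of its median shift (1.1 kcal/mol against 1.9 kcal/mol): in eight of ten counted steps the barrier shifts the same way, by -3.0 kcal/mol at one end and -0.9 kcal/mol at the other, so the class gives the direction and not the size.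

This step's barrier by the rule is 8.2 kcal/mol less 1.9 kcal/mol, which is 6.3 kcal/mol; in the conductor-like model of toluene the calculation finds 5.3 kcal/mol, so that 1.0 kcal/mol lies between the two, inside the margin; without the 1.9 kcal/mol of the rule the gap is 2.9 kcal/mol.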